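`C[C:6](=[O:7])[CH2:2][B:5](c1ccncc1)c1ccncc1`

B5-O7 to make, B5-C2 to break: `C[C:6](=[O:7])[CH2:2][B:5](c1ccncc1)c1ccncc1>>C[C:6]([O:7][B:5](c1ccncc1)c1ccncc1)=[CH2:2]`. The step drawn here, read from left to right, is a 1,3-shift of boron from carbon to oxygen in an alpha-boryl ketone. The starting molecule is a methyl ketone. Its carbonyl carbon, C6, carries a methyl group, a double bond to O7 and a single bond to C2. C2 is a methylene carbon with two hydrogens, and its remaining neighbour is the boron atom, B5. B5 has three neighbours as drawn: C2 and two pyridine rings. Each of these six-membered rings is joined to boron through the ring carbon opposite its nitrogen. O7 has C6 as its one neighbour. No formal charge is drawn on either side of the arrow. The four labelled atoms form a chain running from B5 through C2 and C6 to O7, and all the bond changes lie along this chain. B5-C2 breaks and B5-O7 forms. C2-C6 rises to a double bond, and C6-O7 drops to a single bond. The ring bonds to boron stay as drawn, and so does the methyl group on C6. C2 has its two hydrogens on both sides of the arrow. New in the product is the oxygen on boron: B5 now bears O7 and the two pyridine rings, O7 links B5 to C6, C6 bears a double bond to C2, and C2 is a terminal methylene carbon.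

B3LYP-D3(BJ)/def2-SVP, gas phase, for energies, geometries and harmonic frequencies alike; in this class one molecule passes through the saddle point, and both barriers count from the reactant at its lowest located minimum. Added here is the change in zero-point energy, the energy that a molecule's vibrations keep even at absolute zero. The barrier goes from 8.8 kcal/mol in electronic energy to 7.7 kcal/mol with zero-point energy: by -1.1 kcal/mol. In the 59 reactions counted for this class the median correction is -0.8 kcal/mol, four in five from -2.0 kcal/mol to -0.1 kcal/mol. A margin of 1.2 kcal/mol around the electronic barrier less 0.8 kcal/mol took in at least four in five of these reactions: keep it for a further reaction. Here: 8.0 kcal/mol with the median correction, 7.7 kcal/mol by the calculation: 0.3 kcal/mol apart, inside the margin.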